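In `N#CC/C=[C:7]1\[CH2:9][C:5](=O)[O:2]1>>N#CCC=[C:7]=[O:2].O=[C:5]=[CH2:9]`, ring carbon C7 carries an exocyclic double bond to a carbon bearing a methylene that ends in the cyano group, C5 carries the carbonyl oxygen, and C9 is a methylene with no substituent. The step drawn here, read from left to right, is a [2+2] cycloreversion of a 4-alkylidene beta-lactone to two ketenes. The ring holds four atoms: C7, C9, C5 and O2. Two bonds break, C9-C7 and C5-O2, and the ring falls into two molecules. O2-C7 rises to a double bond, which gives the substituted ketene `N#CCC=[C:7]=[O:2]`, where C7 has double bonds to O2 and to the alkene carbon. C9-C5 rises to a double bond, which gives the unsubstituted ketene `[CH2:9]=[C:5]=O`. C9 is its terminal methylene carbon, and C5 sits between C9 and the carbonyl oxygen. Each barrier stands above the reactant at its lowest located minimum; the barriers told here are electronic energies, all at B3LYP-D3(BJ)/def2-SVP; the structures are the gas-phase ones throughout, and a solvent model is laid on them in single-point calculations. This step's barrier stands at 48.2 kcal/mol in the gas phase and at 45.7 kcal/mol in a conductor-like polarizable continuum model of toluene: the change of medium shifts the barrier by -2.5 kcal/mol. Looking at all 55 counted steps of this class, the median shift of the barrier is -2.5 kcal/mol; eight of ten lie between -3.6 kcal/mol and -1.5 kcal/mol; this step belongs to those counted and lies within that span. As for a further step of this class, to get the barrier in the conductor-like model of toluene, take 2.5 kcal/mol off the one in the gas phase, plus or minus 1.1 kcal/mol, the farthest that the span runs from its median; what the margin covers is the shift's spread among the counted steps, not a model's error. Put to this step, the rule gives 48.2 kcal/mol less 2.5 kcal/mol, or 45.7 kcal/mol: to the tenth the barrier computed in the conductor-like model of toluene; had nothing been taken off, 2.5 kcal/mol would lie between the two.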